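`C/[CH:5]=[C:8](/N)N[C:9](O)=[O:1]`

The bonds to be made and broken in this step all lie among C5, C8, C9 and O1 of the reaction `C/[CH:5]=[C:8](/N)N[C:9](O)=[O:1]>>C[C@@H:5]1[O:1][C@:9]2(O)N[C@@:8]21N`. A carbon-carbon bond forms, a carbon-oxygen bond forms, a carbon-carbon double bond becomes a single bond and a carbon-oxygen double bond becomes a single bond: this step and the other members of its class, steps that start from one molecule, taken from a public data set and computed anew, share this pattern of bonds. The class takes in which changing bonds share an atom and leaves out all else in a structure; in size the members go up to 9 non-hydrogen atoms.

The reactant is an open chain of eight non-hydrogen atoms. C5 bears a methyl group and one hydrogen and stands double-bonded to C8, and across that double bond the methyl group is drawn trans to the amino group on C8. The second nitrogen on C8 carries one hydrogen and links C8 to C9, the carbon of a carbamic acid group, where O1 is the doubly bonded oxygen and a hydroxyl group is the other substituent. C9-C8 forms and C5-O1 forms; C8-C5 drops to a single bond and C9-O1 drops to a single bond. The product is a fused bicycle: the linking nitrogen and the new C9-C8 bond close a three-membered ring, and C5-O1 closes a four-membered ring of C5, O1, C9 and C8, the two rings sharing C9-C8. C5, C8 and C9 each now bear four single bonds and are drawn with defined configuration, with the amino group on C8 and the hydroxyl group on C9.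

Geometries from B3LYP-D3(BJ)/def2-SVP; on them electronic energies in the gas phase, barriers from the minimum at the reactant end of the path. Between B3LYP-D3(BJ)/def2-SVP and ωB97M-V/def2-TZVP this step's barrier moves by -3.2 kcal/mol: from 99.1 kcal/mol to 95.9 kcal/mol. In its class, 118 steps computed alike, the same change comes to -2.7 kcal/mol in the median and to between -4.7 kcal/mol and -1.2 kcal/mol in eight of ten: this step lies inside that span. For a next step of this class computed alike, add the class's median to its barrier at B3LYP-D3(BJ)/def2-SVP and allow 2.0 kcal/mol either way for the barrier at ωB97M-V/def2-TZVP: eight of ten or more of the counted steps lay inside. This step's own barriers, 99.1 kcal/mol at B3LYP-D3(BJ)/def2-SVP and 95.9 kcal/mol at ωB97M-V/def2-TZVP, differ by 3.2 kcal/mol; with the median added the sum reads 96.4 kcal/mol and misses by 0.5 kcal/mol: within the allowance. The 118 steps counted include this step.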